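The question is which bonds change in the step `FC(F)(F)O[C:8](/[CH:2]=[CH:4]/CCCC[CH:7]=[CH2:1])=[CH2:6]>>FC(F)(F)O[C:8]1=[CH:2][C@H:4]2CCCC[C@H:7]2[CH2:1][CH2:6]1` and how high its barrier is.

Two bonds have to be made: C4-C7 forms, and C6-C1 forms. No bond breaks. C4-C2 drops to a single bond, C8-C6 drops to a single bond, and C7-C1 drops to a single bond. C2-C8 rises to a double bond.

These changes can be read off the reactant, which holds both reacting parts in one chain. C6, C8, C2 and C4 make up the diene: C6 is a methylene end double-bonded to C8, C8 bears the trifluoromethoxy group through its oxygen and is joined by a single bond to C2, and C2 is double-bonded to C4. From C4 a tether of four methylene groups runs to C7. C8 and the tether stand trans across the double bond between C2 and C4. C7 is double-bonded to the methylene end C1, and these two atoms are the alkene. The ends of the diene are C6 and C4, and the ends of the alkene are C1 and C7. C4 meets C7 and C6 meets C1, so a ring closes through C8, C2, C4, C7, C1 and C6.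

The product `FC(F)(F)O[C:8]1=[CH:2][C@H:4]2CCCC[C@H:7]2[CH2:1][CH2:6]1` shows the result: that ring has six members, and the one double bond left in it is C2-C8, with the trifluoromethoxy group still on C8. C1 and C6 are now methylene groups in the ring. C4 and C7 each bear one hydrogen: the tether and the C4-C7 bond make up a second six-membered ring, and the two rings share that bond. The transition state of this step has the cis shape.

Energies are electronic, at B3LYP-D3(BJ)/def2-SVP; the barrier is counted from the minimum at the reactant end of the path; each number in a solvent rests on single points at the gas-phase geometries and is set against the gas phase; 0.5 kcal/mol or less counts as about the same. The calculation finds a barrier of 14.7 kcal/mol in the gas phase. With the conductor-like model, acetonitrile leaves the barrier unchanged to the tenth of a kcal/mol; toluene leaves it unchanged to the tenth of a kcal/mol: both count as about the same as in the gas phase. With SMD, acetonitrile lowers the barrier by 0.4 kcal/mol; toluene lowers it by 0.4 kcal/mol: both count as about the same as in the gas phase. For each solvent the two continuum models, the conductor-like one and SMD, give barriers within 0.5 kcal/mol of each other. Charges are IAO charges.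

The labelled atoms are the six carbons C1, C2, C4, C6, C7 and C8 of the drawn reaction: at them C4-C7 forms, C6-C1 forms, C4-C2 drops to a single bond, C8-C6 drops to a single bond, C7-C1 drops to a single bond, and C2-C8 rises to a double bond. Signs aside, the labelled atoms bear about as much charge at the transition state as at the reactant end of the path. Of every 100 steps computed alike whose labelled atoms bear about as much charge, signs aside, at the transition state, acetonitrile in the conductor-like model lowers the barrier in 48, leaves it about the same in 35 and raises it in 17: this step is one of the 35 with about the same barrier; in SMD acetonitrile leaves this step's barrier about the same.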